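`COC[C@H:1]([CH3:2])[O:4][CH:5]=[O:6]>>COC[CH:1]=[CH2:2].[O:4]=[CH:5][OH:6]`

`Fc1ccccc1[C@@H:1]([CH3:2])[O:4][CH:5]=[O:6]>>Fc1ccccc1[CH:1]=[CH2:2].[O:4]=[CH:5][OH:6]`

One class holds both reactions shown: taken from left to right as drawn, either one is an ester pyrolysis (syn elimination of an acid from a carboxylic or carbonic ester).

Both reactions turn on the same six named atoms: C1, C2, O4, C5, O6 and H2. On the left of each reaction stands one molecule, a formate ester: C1 carries the ester oxygen O4, and the methyl carbon C2 on C1 holds H2. On the right stand two molecules, an alkene with its double bond between C1 and C2, and formic acid. The right-hand side has one new bond, H2-O6, and has lost two, H2-C2 and C1-O4. C2-C1 rises to a double bond, O4-C5 rises to a double bond, and C5-O6 drops to a single bond. The one group that differs stands directly on C1, an atom whose bonds change. On the left it shares C1 with O4 and C2; on the right it sits on the alkene carbon C1. In the methoxymethyl member a methylene carbon is bonded to C1 and carries a methoxy group, which places the ether oxygen one carbon off C1. In the 2-fluorophenyl member a carbon of the benzene ring is bonded to C1, and the fluorine stands on the neighbouring ring carbon.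

Right-hand side less left-hand side, taken between the separate, relaxed molecules of the two sides: that is either member's reaction energy; the level B3LYP-D3(BJ)/def2-SVP and electronic energy are common to the four reaction energies; a difference of 1.0 kcal/mol or less is too close to call; above that, the lower reaction energy is the more negative or less positive one; in the solvent model no structure is relaxed again: reactants and products stand as optimised in the gas phase.

The methoxymethyl member has a reaction energy of 24.4 kcal/mol in the gas phase, the 2-fluorophenyl member one of 19.6 kcal/mol: a difference of 4.8 kcal/mol, and the 2-fluorophenyl member lies lower.

For the reaction energy in a conductor-like polarizable continuum model of acetonitrile the calculation returns 21.3 kcal/mol for the methoxymethyl member and 16.1 kcal/mol for the 2-fluorophenyl member: a difference of 5.2 kcal/mol, and the 2-fluorophenyl member lies lower.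

Subtracting the methoxymethyl member's reaction energy from the 2-fluorophenyl member's gives the energy of a formal exchange: the 2-fluorophenyl member's reaction forwards, the methoxymethyl member's backwards.

From the gas phase to the conductor-like model of acetonitrile, -3.1 kcal/mol is the shift of the methoxymethyl member's reaction energy and -3.5 kcal/mol that of the 2-fluorophenyl member's; the difference between the two changes by 0.4 kcal/mol, from -4.8 kcal/mol to -5.2 kcal/mol.

For this class the count runs over 204 pairs, which draw on 220 reactions: the median shift of a reaction energy is 2.9 kcal/mol in size, the median change of a difference 0.4 kcal/mol; eight in ten differences change by 0.7 kcal/mol or less; a lower member is named in the gas phase in 128 pairs; in the conductor-like model of acetonitrile that member stays lower in 115, gives way in none, and the call is too close in 13; this pair was itself counted for the class.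

Given a further pair from this class, carry the difference in the gas phase over unchanged; eight times out of ten the difference in the conductor-like model of acetonitrile lies within 0.7 kcal/mol of that; the lower member stays the lower in 115 of 128 pairs that can be ranked; a difference changes by 0.4 kcal/mol in the median, a reaction energy on its own shifts by 2.9 kcal/mol: at least twice as much; the 0.7 kcal/mol reflects how the differences scatter, not how accurate the continuum model is.

The rule, applied to this pair, misses by 0.4 kcal/mol, within the 0.7 kcal/mol allowed; the 2-fluorophenyl member stays the lower member, in the gas phase and in the conductor-like model of acetonitrile.

How often such an estimate holds was counted on some computed cases of the class; for further cases it may hold less often.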